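How much does the barrier of this step depend on the level of theory?

Let us go slowly, and begin with what the drawing shows: `C[C:7](=[CH2:1])[CH-:8][N+:2]#[C:4]CC#N>>C[C:7]1=[CH:8][N:2]=[C:4](CC#N)[CH2:1]1`. Read the left side atom by atom. C7 carries a methyl group, and it is doubly bonded to C1, a methylene end. C7 is also joined to C8, which bears one hydrogen and a formal minus charge. Next to C8 stands N2 with a formal plus charge, and N2 is triply bonded to C4. C4 carries a methylene group that bears a cyano group. On the right, C1, C7, C8, N2 and C4 make up a five-membered ring. The new bond is C4-C1. C8-C7 rises to a double bond, C7-C1 drops to a single bond, and N2-C4 drops to a double bond.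

As drawn, from left to right, this step is a 1,5-electrocyclisation of a C-vinyl nitrile ylide.

The saddle point and the minima on both sides were optimised at B3LYP-D3(BJ)/def2-SVP. Every other level you will meet here is a single point on those geometries. So there are two things to ask. What does going to each other level do to the barrier? And how high is the barrier at each level once we have those shifts?

What follows is electronic energy at B3LYP-D3(BJ)/def2-SVP in the gas phase, with each barrier counted from the reactant at its lowest located minimum, wherever nothing else is named.

Let us take the levels one change at a time. Keep the basis set and change the functional: in electronic energy in the gas phase, the change from B3LYP-D3(BJ)/def2-SVP to PBE0-D3(BJ)/def2-SVP//B3LYP-D3(BJ)/def2-SVP moves the barrier, counted from the reactant at its lowest located minimum, by 0.7 kcal/mol: the two values count as about the same. Now keep that functional and change the basis set: in electronic energy in the gas phase, the change from B3LYP-D3(BJ)/def2-SVP to PBE0-D3(BJ)/def2-TZVP//B3LYP-D3(BJ)/def2-SVP lowers the barrier, counted from the reactant at its lowest located minimum, by 1.4 kcal/mol. The last level puts another functional on that same basis set: in electronic energy in the gas phase, the change from B3LYP-D3(BJ)/def2-SVP to M06-2X/def2-TZVP//B3LYP-D3(BJ)/def2-SVP moves the barrier, counted from the reactant at its lowest located minimum, by 1.0 kcal/mol: the two values count as about the same.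

Now for the barriers themselves, in the same order. The geometry's own level gives this step a 15.2 kcal/mol barrier above the reactant at its lowest located minimum, in electronic energy at B3LYP-D3(BJ)/def2-SVP in the gas phase. Next in line stands a 14.5 kcal/mol barrier above the reactant at its lowest located minimum, in electronic energy at PBE0-D3(BJ)/def2-SVP//B3LYP-D3(BJ)/def2-SVP in the gas phase. After that comes a 13.8 kcal/mol barrier above the reactant at its lowest located minimum, in electronic energy at PBE0-D3(BJ)/def2-TZVP//B3LYP-D3(BJ)/def2-SVP in the gas phase. The last level has a 16.2 kcal/mol barrier above the reactant at its lowest located minimum, in electronic energy at M06-2X/def2-TZVP//B3LYP-D3(BJ)/def2-SVP in the gas phase.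

You may also ask about the far end of the step, where the five-membered ring stands complete. The geometry's own level has a reaction energy that comes to -41.0 kcal/mol between the reactant and the product, each at its lowest located minimum, in electronic energy at B3LYP-D3(BJ)/def2-SVP in the gas phase. Beside it stands a reaction energy that comes to -48.0 kcal/mol between the reactant and the product, each at its lowest located minimum, in electronic energy at PBE0-D3(BJ)/def2-SVP//B3LYP-D3(BJ)/def2-SVP in the gas phase. Next comes a reaction energy that comes to -47.0 kcal/mol between the reactant and the product, each at its lowest located minimum, in electronic energy at PBE0-D3(BJ)/def2-TZVP//B3LYP-D3(BJ)/def2-SVP in the gas phase. The last level brings a reaction energy that comes to -45.3 kcal/mol between the reactant and the product, each at its lowest located minimum, in electronic energy at M06-2X/def2-TZVP//B3LYP-D3(BJ)/def2-SVP in the gas phase.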